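`C[C:9]([CH3:5])=[C:7](C)/[CH:6]=[N:4]/c1cccc([N+](=O)[O-])c1`

A: As drawn, C9 carries the methyl carbon C5, which holds H5, and a second methyl group. C9 and C7 share a double bond. C7 carries a third methyl group and C6, the imine carbon. C6 is double-bonded to N4, and N4 bears a nitroaryl ring.

B: What does the drawn reaction do to them?

A: The reaction as drawn is `C[C:9]([CH3:5])=[C:7](C)/[CH:6]=[N:4]/c1cccc([N+](=O)[O-])c1>>C[C:9](=[CH2:5])/[C:7](C)=[CH:6]\[NH:4]c1cccc([N+](=O)[O-])c1`. H5-N4 forms and H5-C5 breaks. C5-C9 gains double-bond character, C7-C6 rises to a double bond, and both C9-C7 and C6-N4 drop to single bonds.

B: Name the class.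

A: As drawn, from left to right, this step is a [1,5] sigmatropic shift of hydrogen from a methyl group, cis to the imine carbon and facing the lone pair of nitrogen, to the nitrogen of a 1-azadiene, giving a dienamine.

B: How would one reason about the barrier from the structures alone?

A: The forecaster reasoned that the hydrogen must travel through a constrained ring. It reasoned that a strong carbon-hydrogen bond must partly break on the way. Nitrogen as the terminus should ease the passage compared with an all-carbon chain. The forecaster judged that the effects of the nitroaryl group on the barrier would roughly cancel.

B: And the energy of the product?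

A: The forecaster reasoned that losing the imine pi bond and alkene substitution would cost energy. Diene conjugation and delocalization of the nitrogen lone pair into the nitroaryl ring should recover part of that cost. It concluded that the step would end uphill.

B: Then to the calculation.

A: The setting, unless another is named: electronic energy, ωB97M-V/def2-TZVP//B3LYP-D3(BJ)/def2-SVP, the gas phase, with a barrier measured from the reactant at its lowest located minimum. The step faces a 31.0 kcal/mol barrier in electronic energy above the reactant at its lowest located minimum at ωB97M-V/def2-TZVP//B3LYP-D3(BJ)/def2-SVP in the gas phase. The blind forecast of 33.0 kcal/mol for the barrier in electronic energy above the reactant at its lowest located minimum at ωB97M-V/def2-TZVP//B3LYP-D3(BJ)/def2-SVP in the gas phase proved 2.0 kcal/mol too high, which counts as a hit.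

B: What do other levels give?

A: Level after level on the same structures (the saddle point and the minima on both sides, from B3LYP-D3(BJ)/def2-SVP), the barrier in electronic energy above the reactant at its lowest located minimum in the gas phase reads 26.4 kcal/mol at B3LYP-D3(BJ)/def2-SVP, 31.1 kcal/mol at B3LYP/6-31G(d), 30.2 kcal/mol at M06-2X/6-311+G(d,p), 29.9 kcal/mol at ωB97X-D/6-311+G(d,p) and 31.0 kcal/mol at ωB97M-V/def2-TZVP.

B: And each against the geometry's own level?

A: From B3LYP-D3(BJ)/def2-SVP to B3LYP/6-31G(d)//B3LYP-D3(BJ)/def2-SVP the barrier, counted from the reactant at its lowest located minimum, rises by 4.7 kcal/mol; both barriers are in electronic energy in the gas phase.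

B: Next?

A: From B3LYP-D3(BJ)/def2-SVP to M06-2X/6-311+G(d,p)//B3LYP-D3(BJ)/def2-SVP the barrier, counted from the reactant at its lowest located minimum, rises by 3.8 kcal/mol; both barriers are in electronic energy in the gas phase.

B: And the remaining one?

A: From B3LYP-D3(BJ)/def2-SVP to ωB97X-D/6-311+G(d,p)//B3LYP-D3(BJ)/def2-SVP the barrier, counted from the reactant at its lowest located minimum, rises by 3.5 kcal/mol; both barriers are in electronic energy in the gas phase.

B: Where does the step lead?

A: The path closes with a 0.6 kcal/mol reaction energy in electronic energy between the minima at the two ends of the path at ωB97M-V/def2-TZVP//B3LYP-D3(BJ)/def2-SVP in the gas phase. The geometry's own level records a -0.2 kcal/mol reaction energy in electronic energy between the minima at the two ends of the path at B3LYP-D3(BJ)/def2-SVP in the gas phase. The calculation also reports a 3.4 kcal/mol reaction energy in electronic energy between the reactant and the product, each at its lowest located minimum at ωB97M-V/def2-TZVP//B3LYP-D3(BJ)/def2-SVP in the gas phase. The blind forecast of 4.0 kcal/mol for the reaction energy in electronic energy between the reactant and the product, each at its lowest located minimum at ωB97M-V/def2-TZVP//B3LYP-D3(BJ)/def2-SVP in the gas phase proved 0.6 kcal/mol too high, which counts as a hit.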